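`[CH:1]#[N+:6][NH-:8].O=C(C(F)(F)F)[CH:3]=[CH2:9]`

In the drawing, the alkene carbon C3 carries one hydrogen and a carbonyl group whose other substituent is a trifluoromethyl group, and its partner C9 is a methylene end: `[CH:1]#[N+:6][NH-:8].O=C(C(F)(F)F)[CH:3]=[CH2:9]>>O=C(C(F)(F)F)[C@H:3]1[CH:1]=[N:6][NH:8][CH2:9]1`. As drawn, from left to right, this step is a 1,3-dipolar cycloaddition of a nitrile imine to an alkene.

The left side holds two molecules. The nitrile imine `[CH:1]#[N+:6][NH-:8]` is a chain of three heavy atoms: C1 bears one hydrogen and is triple-bonded to N6, which carries a formal positive charge, and N6 is joined to N8, which bears one hydrogen and a formal negative charge. The alkene `[CH2:9]=[CH:3]C(=O)C(F)(F)F` is a vinyl ketone, with the carbonyl carbon attached directly to C3. The right side holds one neutral molecule, `O=C([C@H:3]1[CH:1]=[N:6][NH:8][CH2:9]1)C(F)(F)F`, built on a five-membered ring of C3, C1, N6, N8 and C9. Two bonds form: C1-C3 joins the carbon end of the chain to the substituted alkene carbon, and N8-C9 joins the nitrogen end of the chain to the methylene end. No bond breaks outright. C3-C9 drops to a single bond, and C1-N6 drops to a double bond. The formal charges on N6 and N8 are gone from the product. In the ring, C3 bears the carbonyl group and one hydrogen, and it is drawn with a defined configuration.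

The comparison is of electronic energies in the gas phase; each reaction energy is taken between the separate, relaxed molecules of the two sides; the geometries come from B3LYP-D3(BJ)/def2-SVP and stay the same at both levels. This step's reaction energy is -56.0 kcal/mol at B3LYP/def2-SVP and -61.2 kcal/mol at B3LYP-D3(BJ)/def2-SVP; the shift is -5.2 kcal/mol. For this class (323 counted steps), the median shift is -7.1 kcal/mol, with eight of ten between -9.2 kcal/mol and -5.6 kcal/mol; among those counted, this step lies over that span. As to a further step of the class, its reaction energy at B3LYP/def2-SVP less 7.1 kcal/mol stands for the one at B3LYP-D3(BJ)/def2-SVP, allowing 2.1 kcal/mol, that span's farthest reach from its median; the margin tells how well the one level can stand in for the other in this class, not how accurate either is. Worked on this step, -56.0 kcal/mol less 7.1 kcal/mol makes -63.1 kcal/mol, where B3LYP-D3(BJ)/def2-SVP gives -61.2 kcal/mol; 1.9 kcal/mol apart, inside the margin; since the margin is the span's longer side, a step beyond the end nearer the median can still lie inside it.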